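Notes to self on this one. Reading `C[C:2]#[N+:1][N-:3]c1ccccc1.C[C:4]#[C:8]C=O>>C[c:2]1[n:1][n:3](-c2ccccc2)[c:8](C=O)[c:4]1C` for what has to be made and broken: C2-C4 and N3-C8 are the new bonds, and neither pair of atoms is bonded on the reactant side. As drawn, from left to right, this step is a 1,3-dipolar cycloaddition of a nitrile imine to an alkyne. Two molecules stand on the left and one on the right. The nitrile imine, `C[C:2]#[N+:1][N-:3]c1ccccc1`, has C2, N1 and N3 in a row, with C2-N1 drawn as a triple bond, a formal plus charge on N1 and a formal minus charge on N3. Its C2 bears a methyl group and its N3 a phenyl group. The alkyne, `C[C:4]#[C:8]C=O`, has its triple bond at C4-C8, with a methyl group on C4 and a formyl group on C8. The product, `C[c:2]1[n:1][n:3](-c2ccccc2)[c:8](C=O)[c:4]1C`, is a pyrazole: one five-membered ring with two adjacent nitrogens, and neither formal charge remains. Worth keeping straight which end goes where: the methyl-bearing C4 is the alkyne carbon bonded to C2, and the formyl-bearing C8 is the one bonded to N3. That places the formyl group on the ring carbon next to the nitrogen with the phenyl group. No bonded pair of atoms comes apart in the drawing. On the right, C2-N1 and C4-C8 are ring bonds of the pyrazole, where the left side draws each as a triple bond. A single level serves throughout, B3LYP-D3(BJ)/def2-SVP in the gas phase, for geometries and harmonic frequencies too; the class is one in which two molecules become one; each reaction energy is the difference between the separate, relaxed molecules of the two sides: what the product side has, less what the reactant side has; free energies are for ideal gases at 298.15 K, each species at 1 atm. The correction of this step is +21.2 kcal/mol: its reaction energy is -106.9 kcal/mol in electronic energy and -85.7 kcal/mol in free energy. +17.4 kcal/mol is the entropy term by itself: two freely moving molecules have become one, which trades translation and rotation for vibration; the rest of the correction, +3.8 kcal/mol, is zero-point energy and thermal enthalpy. Class aside, over 22,021 computed steps in which two molecules become one, none larger than 28 non-hydrogen atoms, the median of the corrections is +18.1 kcal/mol and four in five fall between +16.1 kcal/mol and +19.7 kcal/mol; so a step of no known class is estimated by its electronic reaction energy plus 18.1 kcal/mol, with 2.0 kcal/mol as the margin. The margin is too narrow for some kinds of joining, though, whose correction is only about 15 kcal/mol. In this one class 384 steps are counted: median correction +20.0 kcal/mol, four fifths of them between +18.5 kcal/mol and +21.5 kcal/mol; this step lies inside that range. The finer rule puts the reaction energy in free energy of a further step of the class at its electronic reaction energy plus 20.0 kcal/mol, margin 1.5 kcal/mol, that range's farthest reach from its median; what the margin covers is the correction's spread, not the error of a reaction energy. This step by the coarser rule: -88.8 kcal/mol, against -85.7 kcal/mol from the calculation, a gap of 3.1 kcal/mol, outside that rule's margin of 2.0 kcal/mol. Worked with the class's median, -106.9 kcal/mol plus 20.0 kcal/mol comes to -86.9 kcal/mol, 1.2 kcal/mol from the computed -85.7 kcal/mol, inside the class's margin of 1.5 kcal/mol; on this step the class's rule is the closer of the two.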